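The forecaster's first thought on seeing `C/[N+:6]([CH2-:1])=[CH:3]\[C:7](C)=O.CN(C)C(=O)[C:2]#[CH:9]>>CN(C)C(=O)[C:2]1=[CH:9][CH2:1][N:6](C)[C@@H:3]1[C:7](C)=O` went to the two new bonds.

As drawn, from left to right, this step is a 1,3-dipolar cycloaddition of an azomethine ylide to an alkyne.

Partner A is `[CH2-:1]/[N+:6](C)=[CH:3]/[C:7](C)=O`, which bears C1, C3, N6 and C7, and partner B is `[CH:9]#[C:2]C(=O)N(C)C`, which bears C2 and C9.

What do the drawings settle? C1-C9 and C3-C2 are the two bonds that form. The product as drawn holds a five-membered ring with one nitrogen in it. C1 is a bare methylene end, C3 carries the acetyl group, and N6 carries a methyl group and stands between them. On the alkyne, C2 carries the dimethylamide group and C9 carries a hydrogen. C2-C9 is drawn triple in partner B and double in the product, and C3-N6 is drawn double in partner A and single in the product.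

Which end should bond sooner? The forecaster reasoned that the acetyl group would pull electron density toward its oxygen and leave C3 less like a carbanion. The forecaster concluded that C1 would be the most nucleophilic site of the dipole. The forecaster judged that C9 would be the electrophilic end of the alkyne since attack there would put negative charge on the carbon bonded to the amide carbonyl. The forecaster expected C1-C9 to be the shorter of the two forming bonds at the transition state, and it expected C3-C2 to be noticeably longer. It reasoned that C2 would be the less electrophilic end.

How high should the barrier be? The forecaster reasoned that the acetyl group would stabilize the dipole and cost it some of its reactivity. The forecaster thought that the amide on the alkyne would be only a moderate acceptor. The forecaster inferred its value for the barrier from these two points.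

Where on the path should the transition state lie? The forecaster reasoned that the step would be strongly exothermic because two pi bonds would become two sigma bonds and the high-energy ylide would be consumed. The forecaster concluded that the transition state would lie early, with both forming bonds still distant from their final lengths.

The calculation now takes these questions one at a time, and energy comes before geometry. The level is ωB97M-V/def2-TZVP//B3LYP-D3(BJ)/def2-SVP in the gas phase and the energies are given in enthalpy, unless something else is named; a barrier is counted from the separated molecules. Over the whole step the calculation has a reaction energy of -73.7 kcal/mol in enthalpy between the separate, relaxed molecules of the two sides at ωB97M-V/def2-TZVP//B3LYP-D3(BJ)/def2-SVP in the gas phase.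

For the climb itself, the path shows a barrier in enthalpy above the complex of the two partners at ωB97M-V/def2-TZVP//B3LYP-D3(BJ)/def2-SVP in the gas phase that comes to 5.4 kcal/mol. The other starting point brings a barrier in enthalpy above the separated molecules at ωB97M-V/def2-TZVP//B3LYP-D3(BJ)/def2-SVP in the gas phase that comes to -3.0 kcal/mol. The blind forecast of 9.0 kcal/mol for the barrier in enthalpy above the separated molecules at ωB97M-V/def2-TZVP//B3LYP-D3(BJ)/def2-SVP in the gas phase was 12.0 kcal/mol too high. Counted from the separated molecules this barrier is negative: the two first bind to a complex 8.4 kcal/mol below them, and the saddle point still lies below where they started.

What do the forming bonds look like at the saddle point? The optimised structures hold C1-C9 measuring 1.50 Å at the product end of the path and C1-C9 measuring 2.27 Å at the transition state. The forecast of 2.15 Å for C1-C9 was 0.12 Å too short, which counts as a hit.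

The second new bond has its own pair of values, C3-C2 measuring 1.52 Å at the product end of the path and C3-C2 measuring 2.63 Å at the transition state. The forecast of 2.55 Å for C3-C2 was 0.08 Å too short, which counts as a hit.

What does the saddle point ask of each partner? The electronic distortion energy of partner A at B3LYP-D3(BJ)/def2-SVP in the gas phase, 6.2 kcal/mol, and that of partner B, 5.9 kcal/mol, are about the same. Opposite these costs stands an electronic interaction energy of -20.7 kcal/mol between the two distorted partners at the transition state at B3LYP-D3(BJ)/def2-SVP in the gas phase.

Which way does charge move on the way there? The bond orders are of Wiberg's kind, in the IAO basis and the charges are IAO charges, at B3LYP-D3(BJ)/def2-SVP. The frontier orbitals come first: the gap from the HOMO of partner B to the LUMO of partner A at B3LYP-D3(BJ)/def2-SVP, 5.4 eV, is larger than the gap from the HOMO of partner A to the LUMO of partner B at B3LYP-D3(BJ)/def2-SVP, 4.3 eV. Partner A has given up 0.15 e of charge at the transition state, and partner B has taken up 0.15 e of charge at the transition state.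

How far have the bonds come at the saddle point? The optimised structure has C1-C9 with a bond order of 0.29 at the transition state and C3-C2 with a bond order of 0.14. Beside them stand C2-C9 with a bond order of 2.56, C3-C7 with a bond order of 1.15 and C1-N6 with a bond order of 1.37. C1-C9 has covered 26% of the way to its product bond order, and C3-C2 has covered 13% of the way to its product bond order. The two forming bonds have made 20% of their change in bond order on average. Along the path C3-C2 lags behind C1-C9, and along the path the bonds change in one stage. The blind forecast that the transition state would be early holds: this is an early transition state.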